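`C/[N+:5]([CH2-:1])=[CH:9]/C#N.C1CC1[CH:7]=[CH2:6]>>C[N:5]1[CH2:1][CH2:6][C@@H:7](C2CC2)[C@@H:9]1C#N`

`C/[N+:5]([CH2-:1])=[CH:9]/C#N.O=[N+]([O-])[CH:7]=[CH2:6]>>C[N:5]1[CH2:1][CH2:6][C@@H:7]([N+](=O)[O-])[C@@H:9]1C#N`

The pair shown is made of two reactions of a single class: from left to right as drawn, a 1,3-dipolar cycloaddition of an azomethine ylide to an alkene each time.

Swap one group and you have the other reaction: the cyclopropyl member carries a cyclopropyl group on C7, the nitro member a nitro group on that same carbon. On the left-hand side of each member stand two separate molecules. One is the azomethine ylide, with C1 as a methylene end bearing a formal minus, N5 bearing a methyl group and a formal plus, and C9 bearing a cyano group. The other is the alkene, with C6 as a methylene end double-bonded to C7. On the right-hand side of each member stands one molecule, a five-membered ring with one nitrogen in it. Two bonds are new there: C9-C7 forms and C1-C6 forms. C7-C6 drops to a single bond. The carbon-nitrogen double bond of the ylide is gone as well, along with the formal charges on C1 and N5. The changed group is attached directly to C7 on both sides. That makes it a substituent on an atom whose bonds change: an alkene carbon on the left, a ring carbon bonded to C9 on the right.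

The four reaction energies are electronic energies, computed at B3LYP-D3(BJ)/def2-SVP; reactants and products keep their gas-phase structures, and the solvent model is applied to these in a single-point calculation; either member's reaction energy is a difference between the separate, relaxed molecules of the two sides: right-hand side less left-hand side; two reaction energies within 1.0 kcal/mol of each other are too close to call; otherwise the more negative one is named as the lower.

The cyclopropyl member's reaction energy in the gas phase amounts to -57.1 kcal/mol, the nitro member's to -59.1 kcal/mol: the nitro member is lower in reaction energy by 2.0 kcal/mol.

In a conductor-like polarizable continuum model of toluene the cyclopropyl member shows a reaction energy of -54.1 kcal/mol, the nitro member one of -55.8 kcal/mol, so that the nitro member lies 1.7 kcal/mol lower.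

The difference, the nitro member's reaction energy less the cyclopropyl member's, is itself a reaction energy: that of a formal exchange, the nitro member's reaction run forwards and the cyclopropyl member's run backwards.

On going from the gas phase to the conductor-like model of toluene the reaction energy of the cyclopropyl member shifts by +3.0 kcal/mol, the one of the nitro member by +3.3 kcal/mol; that takes the difference from -2.0 kcal/mol to -1.7 kcal/mol: a change of 0.3 kcal/mol.

Within the class (381 counted pairs from 354 reactions), this change of medium shifts a reaction energy by 2.3 kcal/mol and the difference within a pair by 0.3 kcal/mol, median sizes; in eight pairs out of ten the difference changes by at most 0.5 kcal/mol; for the 298 pairs that can be ranked in the gas phase, the ranking in the conductor-like model of toluene is the same in 288, reversed in none and too close to call in 10; this pair is part of that count.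

For a pair of the class that was not counted, the difference in the gas phase is kept as the estimate in the conductor-like model of toluene, with 0.5 kcal/mol either way covering eight cases out of ten; the lower member stays the lower in 288 of 298 pairs that can be ranked; single reaction energies are shifted at least twice as much, 2.3 kcal/mol against 0.3 kcal/mol in the median; the counts compare one setting with the other and give no verdict on the continuum model.

This pair's own difference changes by 0.3 kcal/mol between the two settings, within the rule's 0.5 kcal/mol; in the gas phase as in the conductor-like model of toluene, the lower reaction energy belongs to the nitro member.

How often such an estimate holds was counted on some computed cases of the class; for further cases it may hold less often.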